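`C[Si:8](C)(C)[CH2:4][C:3](C1CC1)=[O:9]`

Two bonds carry the change of connectivity: Si8-O9 forms and Si8-C4 breaks. In the reactant `C[Si:8](C)(C)[CH2:4][C:3](C1CC1)=[O:9]` the trimethylsilyl group sits on the methylene carbon C4, which is joined to the carbonyl carbon C3; C3 also bears a cyclopropyl ring and the oxygen O9. In the product `C[Si:8](C)(C)[O:9][C:3](C1CC1)=[CH2:4]` the same silyl group is bound to O9. The drawn structures show two further changes. C4-C3 rises to a double bond, and C3-O9 drops to a single bond. The cyclopropyl ring and the three methyl groups on silicon are drawn alike on both sides of the equation. The whole step is `C[Si:8](C)(C)[CH2:4][C:3](C1CC1)=[O:9]>>C[Si:8](C)(C)[O:9][C:3](C1CC1)=[CH2:4]`, a shift of silicon from carbon to oxygen within one molecule.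

The saddle point and the minima on both sides were optimised at B3LYP-D3(BJ)/def2-SVP in the gas phase; each further level enters as a single-point energy on those structures. How high is the barrier of this silyl shift, and by how much does the number differ when another level is named? As a convention for what comes next, barriers are counted from the reactant at its lowest located minimum; unless something else is named they are given in electronic energy, in the gas phase, at B3LYP-D3(BJ)/def2-SVP.

The shifts come before the barriers themselves, taken one level at a time. The dispersion-free relative of the geometry's own level stands at the head of the list: set against B3LYP-D3(BJ)/def2-SVP, B3LYP/def2-SVP//B3LYP-D3(BJ)/def2-SVP moves the barrier, counted from the reactant at its lowest located minimum, by 0.3 kcal/mol, which counts as about the same, both in electronic energy in the gas phase. Next come two levels that share a functional and differ in basis set. For one of them, set against B3LYP-D3(BJ)/def2-SVP, M06-2X/6-31G(d)//B3LYP-D3(BJ)/def2-SVP lowers the barrier, counted from the reactant at its lowest located minimum, by 1.5 kcal/mol, both in electronic energy in the gas phase. For the other, set against B3LYP-D3(BJ)/def2-SVP, M06-2X/6-311+G(d,p)//B3LYP-D3(BJ)/def2-SVP moves the barrier, counted from the reactant at its lowest located minimum, by 0.1 kcal/mol, which counts as about the same, both in electronic energy in the gas phase. The range-separated level closes the list: set against B3LYP-D3(BJ)/def2-SVP, ωB97X-D/def2-SVP//B3LYP-D3(BJ)/def2-SVP raises the barrier, counted from the reactant at its lowest located minimum, by 1.8 kcal/mol, both in electronic energy in the gas phase.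

What, then, are the barriers behind these shifts? At the geometry's own level the silyl shift has a 34.1 kcal/mol barrier in electronic energy above the reactant at its lowest located minimum at B3LYP-D3(BJ)/def2-SVP in the gas phase. The single point with the dispersion term left out yields a 33.8 kcal/mol barrier in electronic energy above the reactant at its lowest located minimum at B3LYP/def2-SVP//B3LYP-D3(BJ)/def2-SVP in the gas phase. The calculation then finds a 32.6 kcal/mol barrier in electronic energy above the reactant at its lowest located minimum at M06-2X/6-31G(d)//B3LYP-D3(BJ)/def2-SVP in the gas phase. The companion single point comes out as a 34.2 kcal/mol barrier in electronic energy above the reactant at its lowest located minimum at M06-2X/6-311+G(d,p)//B3LYP-D3(BJ)/def2-SVP in the gas phase. The remaining entry is a 35.9 kcal/mol barrier in electronic energy above the reactant at its lowest located minimum at ωB97X-D/def2-SVP//B3LYP-D3(BJ)/def2-SVP in the gas phase.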